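In `CCC(=O)[C@@H:8]([C:5]#[CH:1])[O:2][CH:4]=[CH2:3]>>CCC(=O)[CH:8]=[C:5]=[CH:1][CH2:3][CH:4]=[O:2]`, the bond to be made is C3-C1 and the bond to be broken is O2-C8. As drawn, from left to right, this step is a propargyl Claisen-type [3,3]-sigmatropic rearrangement to an allene. The reactant is a vinyl ether of a propargylic alcohol, and it holds a chain of six atoms, C1, C5, C8, O2, C4 and C3, with C1 and C3 as its two ends. C1 is the terminal alkyne carbon and bears one hydrogen; C5 is the internal alkyne carbon and bears no hydrogen. C8 is a stereocentre as drawn: it bears one hydrogen, the alkyne through C5, the oxygen O2 and the carbonyl carbon of a propanoyl group. O2 is the ether oxygen between C8 and C4. C4 bears one hydrogen and is double-bonded to C3, a methylene end with two hydrogens. The carbonyl oxygen and the ethyl group of the ketone lie outside the chain of six atoms, and no bond of theirs changes. Beside C3-C1 and O2-C8, four bonds change order in the same step. C4-O2 rises to a double bond, and C3-C4 drops to a single bond. C8-C5 rises to a double bond, and C5-C1, a triple bond in the reactant, is a double bond in the product. The product is an open chain with two carbonyl groups and no stereo mark: C3 is now a methylene link between C1 and the aldehyde carbon C4, C5 is the central carbon of the allene, and C8 bears one hydrogen and the ketone. In the calculation, the reacting atoms at the saddle point form a ring of six atoms, and the ketone's carbonyl group is s-cis to the developing C8-C5 double bond. Barriers from the reactant at its lowest located minimum, in electronic energy, in the gas phase, on geometries optimised at B3LYP-D3(BJ)/def2-SVP. The barrier of this step: 26.8 kcal/mol at B3LYP/def2-SVP; 25.9 kcal/mol at B3LYP-D3(BJ)/def2-SVP; the move, -0.9 kcal/mol. Of its class 112 steps are computed alike: for them that move has a median of -2.3 kcal/mol, and eight of ten lie between -3.9 kcal/mol and -1.1 kcal/mol: this step lies over the upper end of that span. Add the class's median to a barrier at B3LYP/def2-SVP: in eight of ten or more of these steps the sum lay within 1.6 kcal/mol of the barrier at B3LYP-D3(BJ)/def2-SVP; on a next step of the class allow for as much. For this step the sum is 24.5 kcal/mol and the barrier at B3LYP-D3(BJ)/def2-SVP 25.9 kcal/mol: 1.4 kcal/mol apart, within the allowance; that allowance is the span's longer side: a step can lie beyond the nearer end of the span and within the allowance; taken as it is, the barrier at B3LYP/def2-SVP misses that at B3LYP-D3(BJ)/def2-SVP by 0.9 kcal/mol; this step is one of the 112 steps counted.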